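Start with the drawings. The two dienes, `[CH2:1]=[CH:7][C:3](=[CH2:9])C(F)(F)F` and `[CH2:1]=[CH:7][C:3](=[CH2:9])C`, differ in one group on C3: trifluoromethyl on one and methyl on the other. Each meets the same partner, `[CH2:8]=[CH:4]C(=O)OC`, and its ester group stands on C4. The trifluoromethyl case, with its atoms labelled, is `FC(F)(F)[C:3]([CH:7]=[CH2:1])=[CH2:9].COC(=O)[CH:4]=[CH2:8]>>COC(=O)[C@@H:4]1[CH2:1][CH:7]=[C:3](C(F)(F)F)[CH2:9][CH2:8]1`, and the methyl case is drawn the same way. C1-C4 and C9-C8 form. C7-C3 rises to a double bond, while C1-C7, C3-C9 and C4-C8 each drop to a single bond. The product carries a six-membered ring.

C3 gains no new bond to the partner. It is bonded directly to C9, an atom that does gain one, and C7 stands between C3 and C1. A chemist swapping one group for the other has three plain questions. What happens to the barrier? What happens at each of the two new bonds? Where does the step end?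

What follows is electronic energy at ωB97M-V/def2-TZVP on geometries from B3LYP-D3(BJ)/def2-SVP in the gas phase wherever nothing else is named, with each barrier counted from the separated molecules. In the calculation, from the methyl member to the trifluoromethyl member the barrier in electronic energy above the separated molecules at ωB97M-V/def2-TZVP//B3LYP-D3(BJ)/def2-SVP in the gas phase goes down by 1.3 kcal/mol, from 16.8 kcal/mol to 15.5 kcal/mol.

Now the two transition states: in each, the reacting atoms form a ring of six atoms, the approach is endo, and the ester carbonyl is s-cis to the C4-C8 double bond. The charges are IAO charges and the bond orders are of Wiberg's kind, in the IAO basis, at B3LYP-D3(BJ)/def2-SVP. The transition state is early in both members.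

C9 is the neighbour of C3. The bond to ask about next is C9-C8, and how long is it in each case? The optimised structures have it this way: C9-C8 at the transition state of the methyl member, 2.09 Å, is shorter than that bond at the transition state of the trifluoromethyl member, 2.13 Å. Then comes C1-C4, on the other side of C7, along with the charges at its end and at C8: the two members are about the same in the C1-C4 distance, the charge on C1 and the charge on C8, all at the transition state.

Which new bond has come further within each member? C9-C8 at the transition state of the methyl member, 2.09 Å, is shorter than C1-C4, 2.46 Å, and at the transition state of the methyl member, C9-C8 is further along than C1-C4. C1-C4 at the transition state of the trifluoromethyl member, 2.47 Å, is longer than C9-C8, 2.13 Å, and at the transition state of the trifluoromethyl member, C1-C4 is less advanced than C9-C8.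

What charge sits on C9 and on C4? The methyl member carries a charge of -0.26 e on C9 at the transition state of the methyl member and a charge of -0.21 e on C4. The trifluoromethyl member carries a charge of -0.24 e on C9 at the transition state of the trifluoromethyl member and a charge of -0.19 e on C4.

Where does the step end? The reaction energy in electronic energy between the separate, relaxed molecules of the two sides at ωB97M-V/def2-TZVP//B3LYP-D3(BJ)/def2-SVP in the gas phase for the methyl member, -46.9 kcal/mol, is higher than that for the trifluoromethyl member, -50.1 kcal/mol.

For a reader who wants to see how far the effect on the barrier hangs on the method, the barrier in electronic energy above the separated molecules at B3LYP-D3(BJ)/def2-SVP in the gas phase for the methyl member, 9.4 kcal/mol, is higher than that for the trifluoromethyl member, 8.2 kcal/mol.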